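`C[CH:6]=[N+:2]=[N-:9].C[C:8]#[C:5]c1ccco1`

Five atoms make up the ring in which the bonds change: C6, N2 and N9 from one molecule, C8 and C5 from the other. Drawn out with those labels, the reaction is `C[CH:6]=[N+:2]=[N-:9].C[C:8]#[C:5]c1ccco1>>C[C@@H:6]1[N:2]=[N:9][C:5](c2ccco2)=[C:8]1C`. As drawn, from left to right, this step is a 1,3-dipolar cycloaddition of a diazo compound to an alkyne.

Read the left-hand molecule on its own, `C[CH:6]=[N+:2]=[N-:9]`. C6, N2 and N9 are joined in a chain: C6 carries a methyl group and one hydrogen, N2 in the middle has the formal positive charge, and N9 at the tip has the formal negative charge. The other molecule, `C[C:8]#[C:5]c1ccco1`, has its two reacting carbons in a triple bond, with a methyl group on C8 and a furan ring on C5. Those two groups stay where they are on the right-hand side, and so do the methyl group and the hydrogen on C6.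

Two bonds form, and the drawing says which ones: C6-C8 joins the carbon end of the one molecule to the alkyne carbon that bears the methyl group, and N9-C5 joins the nitrogen tip to the alkyne carbon that bears the furan ring. C6-N2 drops to a single bond. C8-C5 is drawn triple on the left and double on the right. Both formal charges are gone from the drawn ring on the right.

A drawing gives no energies, so that part comes from the calculation. For what comes next, here the level is B3LYP-D3(BJ)/def2-SVP in the gas phase, energies are told in electronic energy and a barrier is measured from the complex of the two partners, save where something else is named. As for the bonds, by bond order is meant the Wiberg bond order in the IAO basis.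

Watch C6 and C8, and N9 and C5, along the path. At 24% of the stretch of the path in which the bonds change, the electronic energy at B3LYP-D3(BJ)/def2-SVP in the gas phase is 17.5 kcal/mol above the complex of the two partners, with C6-C8 at 2.33 Å (bond order 0.22), N9-C5 at 2.45 Å (0.16).

Where does the transition state lie? The transition state is reached at 30% of the stretch of the path in which the bonds change.

How far have the two new bonds come there? The two forming bonds have made 25% of their change in bond order at the transition state, on average: by that measure (under 40% early, over 60% late) it is early; where it lies on the way, in per cent of the stretch, is another measure.

And how high does the transition state stand? In the calculation the climb comes out as an 18.0 kcal/mol barrier at B3LYP-D3(BJ)/def2-SVP in the gas phase, in electronic energy, above the complex of the two partners. Beside it stands a 19.5 kcal/mol barrier at ωB97M-V/def2-TZVP//B3LYP-D3(BJ)/def2-SVP in the gas phase, in electronic energy, above the complex of the two partners. The path has a single stage.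

Now look at the same atoms, C6 and C8, and N9 and C5, once more. At 74% of the stretch of the path in which the bonds change, the electronic energy at B3LYP-D3(BJ)/def2-SVP in the gas phase is 14.6 kcal/mol below the complex of the two partners, with C6-C8 at 1.64 Å (bond order 0.91), N9-C5 at 1.93 Å (0.72). The point at 74% of that stretch is not the path's end: its energy stands 34.1 kcal/mol above the minimum at the product end of the path. The step as a whole has a -48.7 kcal/mol reaction energy at B3LYP-D3(BJ)/def2-SVP in the gas phase, in electronic energy, between the minima at the two ends of the path.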